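I start with two rings side by side, the methoxy member `CO[C@]1(C)CC=N1` and the cyano member `C[C@@]1(C#N)CC=N1`. Their skeleton is the same: a four-membered ring of three carbons and one nitrogen, with a carbon-nitrogen double bond in it. One ring carbon carries a methyl group and a second group, and that second group is all that separates these two drawings. Two further rings belong with them, the phenyl member `C[C@@]1(c2ccccc2)CC=N1` and the 4-pyridyl member `C[C@@]1(c2ccncc2)CC=N1`. As a synthetic chemist I want plain answers from these four rings. How much does it cost to open each one? Does the group on the ring carbon change that cost, and by how much? What else moves from member to member along with it?

All four do the same thing. Drawn for the methoxy member, with the reacting atoms numbered, it is `CO[C@:9]1(C)[CH2:1][CH:2]=[N:6]1>>CO/[C:9](C)=[N:6]/[CH:2]=[CH2:1]`. One bond breaks, C1-C9, and the ring is gone. No new pair of atoms gets joined. What remains is a reshuffling of the bonds along the chain: C1-C2 rises to a double bond, N6-C9 rises to a double bond, and C2-N6 drops to a single bond. Read along the open product `[CH2:1]=[CH:2]/[N:6]=[C:9](\C)OC`, the atoms run C1, C2, N6, C9: a methylene end, the carbon double-bonded to it, the nitrogen, and then C9 with its two groups, double-bonded to that nitrogen. The other three members open the same way as drawn.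

Where does the variation sit? Right on C9. That carbon is one of the two atoms of the bond that breaks, and it is also the carbon that ends up double-bonded to N6. The group that varies is attached directly to a reacting atom, and it is carried into the chain unchanged.

Sorted by the atom that joins the group to C9, the four fall into two sets. The methoxy group is attached through oxygen. The phenyl, 4-pyridyl and cyano groups are attached through carbon. Inside that set, the phenyl and 4-pyridyl groups look alike as drawn: each is a six-membered ring joined by one ring carbon, and the 4-pyridyl ring has a nitrogen in the position opposite that carbon. The cyano group is a single carbon triple-bonded to a nitrogen. The methyl group on C9 stays the same throughout.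

Energies come in now, and unless something else is named, an energy here is an electronic energy at ωB97M-V/def2-TZVP on geometries from B3LYP-D3(BJ)/def2-SVP in the gas phase, and a barrier is counted from the reactant at its lowest located minimum. How high is the climb to open each ring? From the calculation, in rising order of the barrier in electronic energy above the reactant at its lowest located minimum at ωB97M-V/def2-TZVP//B3LYP-D3(BJ)/def2-SVP in the gas phase: the methoxy member, 26.0 kcal/mol; the phenyl member, 35.3 kcal/mol; the 4-pyridyl member, 36.7 kcal/mol; the cyano member, 40.2 kcal/mol. Those four values cover a range of 14.2 kcal/mol between the lowest and the highest value of the barrier in electronic energy above the reactant at its lowest located minimum at ωB97M-V/def2-TZVP//B3LYP-D3(BJ)/def2-SVP in the gas phase in the series.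

Next comes the overall balance between the ring and the open chain. Where does each chain stand against its ring? Computed for the four, in rising order of the reaction energy in electronic energy between the separate, relaxed molecules of the two sides at ωB97M-V/def2-TZVP//B3LYP-D3(BJ)/def2-SVP in the gas phase: the methoxy member, -15.5 kcal/mol; the phenyl member, -5.4 kcal/mol, and the 4-pyridyl member, -4.7 kcal/mol, about the same; the cyano member, -2.5 kcal/mol. Does the reaction energy go along with the barrier here?

Among the four members, in every pair that differs in both, the lower barrier in electronic energy above the reactant at its lowest located minimum at ωB97M-V/def2-TZVP//B3LYP-D3(BJ)/def2-SVP in the gas phase goes with the lower reaction energy between the separate, relaxed molecules of the two sides; in one further pair the barrier differs though the reaction energy does not.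

Now to the geometry of the transition state. For the charges and the bond changes that come up from here on, charges are IAO charges and bond orders are Wiberg bond orders in the IAO basis, at B3LYP-D3(BJ)/def2-SVP. How far has C1-C9 opened at that point? In the optimised structures, in rising order of the length of C1-C9 at the transition state: the methoxy member, 2.09 Å; the phenyl member, 2.16 Å, and the 4-pyridyl member, 2.17 Å, and the cyano member, 2.17 Å, about the same. As for the place on the path, the transition state is central in all four members.

The bond that breaks has two carbon ends, and each can be looked at on its own. C1 is the ring carbon with two hydrogens, and C9 is the one with the group that varies. Take C1 to begin with. What charge does it carry at the transition state? In the calculation, in rising order of the charge on C1 at the transition state: the methoxy member, -0.42 e; the phenyl member, -0.37 e, and the 4-pyridyl member, -0.36 e, about the same; the cyano member, -0.33 e. Does the charge on C1 go along with the barrier here?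

Among the four members, in every pair that differs in both, the lower barrier in electronic energy above the reactant at its lowest located minimum at ωB97M-V/def2-TZVP//B3LYP-D3(BJ)/def2-SVP in the gas phase goes with the more negative charge on C1 at the transition state; in one further pair the barrier differs though that charge does not.

Now C9, the carbon that bears the group. At this atom, in rising order of the charge on C9 at the transition state: the cyano member, 0.14 e; the 4-pyridyl member, 0.19 e, and the phenyl member, 0.19 e, about the same; the methoxy member, 0.37 e. Does the charge on C9 go along with the barrier here?

Among the four members, in every pair that differs in both, the lower barrier in electronic energy above the reactant at its lowest located minimum at ωB97M-V/def2-TZVP//B3LYP-D3(BJ)/def2-SVP in the gas phase goes with the more positive charge on C9 at the transition state; in one further pair the barrier differs though that charge does not.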